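At the reactant end of the path, before any bond has started to change, two separate molecules are present. With labels on the reacting atoms, the step is drawn as `[BH3-:7][NH3+:1].COC(OC)[CH:8]=[O:6]>>[BH2:7][NH2:1].COC(OC)[CH2:8][OH:6]`. As drawn, from left to right, this step is a transfer of two hydrogens from an amine borane to a carbonyl group.

The amine borane is `[BH3-:7][NH3+:1]`, ammonia borane: one boron and one nitrogen joined by a single bond, with three hydrogens on each of the two atoms and no other group on either. As drawn, it carries a formal negative charge on B7 and a formal positive charge on N1, and the molecule as a whole is neutral. The carbonyl compound is `COC([CH:8]=[O:6])OC`, dimethoxyacetaldehyde. Its carbonyl group is that of an aldehyde: C8 is double-bonded to O6 and bears one hydrogen, and its remaining bond goes to a carbon that carries two methoxy groups and a hydrogen of its own. O6 is bonded to C8 alone. The two methoxy groups therefore sit on the atom next to C8 and on no reacting atom, and the carbon that holds them changes none of its bonds in this step.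

Of the three hydrogens on N1, one takes part, H1; of the three on B7, one takes part, H7. H1 passes from nitrogen to oxygen: H1-N1 breaks and H1-O6 forms. H7 passes from boron to carbon: B7-H7 breaks and H7-C8 forms. Two bonds form and two break, and each hydrogen moves between two atoms that are not bonded to each other in the reactants. C8-O6 drops to a single bond.

At the product end stand two molecules again. One is `[BH2:7][NH2:1]`, aminoborane, in which B7 and N1 remain joined, each now with two hydrogens, and no formal charges are drawn. The other is `COC([CH2:8][OH:6])OC`, dimethoxyethanol. Its C8 carries two hydrogens, the one it began with and the former H7, beside O6 and the carbon with the two methoxy groups, and O6 now bears the former H1 as a hydroxyl group.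

Energies are electronic, at B3LYP-D3(BJ)/def2-SVP in the gas phase, counted from the complex of the two partners; how far a bond has come means the share made of its change in Wiberg bond order between the path's two ends. The barrier comes to 8.3 kcal/mol, the reaction energy to -22.4 kcal/mol. The saddle point in numbers: H1-O6 1.40 Å (bond order 0.27), H7-C8 1.39 Å (bond order 0.42), H1-N1 1.13 Å (bond order 0.62) and B7-H7 1.37 Å (bond order 0.51). 39%: so far, on the mean, the four forming and breaking bonds have come at the saddle point; over 97 steps of the class, computed alike, the median is 38%, and the middle eight tenths run from 35% to 41%: this step lies inside that span. These steps split at their median reaction energy, -15.3 kcal/mol: the more downhill half has its saddle points at a median of 38%, the other half at 39%: within a point of each other: in this class the two halves do not part; this step is of the more downhill half. Its class beside two others computed alike, in the order of their median reaction energies; each gives that median and the median of how far the bonds have come at the saddle points: 223 steps of the kind a 1,3-dipolar cycloaddition of a nitrone to an alkyne: -43.3 kcal/mol, 31%; this step's own class, 97 steps: -15.3 kcal/mol, 38%; 71 steps of the kind a 1,3-dipolar cycloaddition of nitrous oxide to an alkene: +0.9 kcal/mol, 42%. Within 3 points of the median of this step's class: there lie eight of ten or more of its steps, and so much a next step of the class has to allow for. At the more reliable ωB97M-V/def2-TZVP the median reaction energy for the 1,3-dipolar cycloaddition of nitrous oxide to an alkene would be about -5 kcal/mol in place of +0.9 kcal/mol, so over half of the steps counted for it are downhill, not uphill.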